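`C[S@+:7]([CH2-:9])[CH2:6][CH2:5]c1cccc(Cl)c1`

Three carbons stand on the sulfur S7 of the reactant: a methyl group, the methylene carbon C9 and the chain carbon C6, and C6 is bonded to C5, which carries H5 and a benzene ring with a chlorine atom meta to the chain: `C[S@+:7]([CH2-:9])[CH2:6][CH2:5]c1cccc(Cl)c1>>C[S:7][CH3:9].Clc1cccc([CH:5]=[CH2:6])c1`. The step drawn here, read from left to right, is an alpha',beta elimination of a free sulfonium ylide over five centres, the ylide carbon taking the beta hydrogen, giving an alkene and a sulfide. On the left stands one molecule, `C[S@+:7]([CH2-:9])[CH2:6][CH2:5]c1cccc(Cl)c1`, overall neutral, with a formal positive charge on S7 and a formal negative charge on C9. Its sulfur is drawn as a stereocentre. On the right stand two molecules, each free of formal charges. One, `C[S:7][CH3:9]`, is dimethyl sulfide: one of its methyl groups is the methyl group of the reactant, and the other consists of C9, its two hydrogens and H5. The other molecule, `Clc1cccc([CH:5]=[CH2:6])c1`, is the alkene, a styrene with a meta chlorine, and its vinyl group consists of C5 and C6. The new bond on the product side is H5-C9. Two bonds of the reactant are gone: H5-C5, which joined the hydrogen to the carbon bearing the ring, and C6-S7, the link between the sulfur and the chain. C5-C6, a single bond on the left, rises to a double bond on the right. In the sulfide S7 bears two methyl groups, and the stereocentre of the reactant is gone. A reaction energy here is the product side's energy less the reactant side's, taken between the separate, relaxed molecules of the two sides; geometries, harmonic frequencies and energies are all computed at B3LYP-D3(BJ)/def2-SVP in the gas phase; in this class one molecule becomes two. This step's reaction energy: -32.6 kcal/mol in electronic energy, -33.7 kcal/mol with zero-point energy; the correction is -1.1 kcal/mol. Every vibration keeps some energy even at absolute zero, its zero-point energy; two molecules made from one have fewer vibrations together than the one had. Class aside, over 8,144 computed steps in which one molecule becomes two, none larger than 24 non-hydrogen atoms, the corrections centre on a median of -3.8 kcal/mol, with four in five between -5.0 kcal/mol and -2.4 kcal/mol; where no class is known, take 3.8 kcal/mol off the electronic reaction energy and keep a margin of 1.4 kcal/mol. Narrowed to this class (50 counted steps) the median correction is -1.2 kcal/mol and four in five fall between -1.7 kcal/mol and -1.0 kcal/mol; this step's own correction lies inside that range. With the class known, take 1.2 kcal/mol off a further step's electronic reaction energy to get the one with zero-point energy, with a margin of 0.5 kcal/mol (how far that range reaches from its median); such a margin covers the correction alone and says nothing of how accurate either reaction energy is. Here the rule by the count of molecules yields -36.4 kcal/mol and the calculation -33.7 kcal/mol: a gap of 2.7 kcal/mol, outside that rule's margin of 1.4 kcal/mol. The class's rule, worked likewise: -32.6 kcal/mol less 1.2 kcal/mol gives -33.8 kcal/mol, 0.1 kcal/mol from the computed -33.7 kcal/mol, inside the class's margin of 0.5 kcal/mol; here the class's rule comes nearer.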